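Given the step `C[Si:1](C)(C)[C@H:8]1[CH:9]=[CH:2][C:3](c2ncco2)=[CH:5]1>>C[Si:1](C)(C)[C@@H:9]1[CH:8]=[CH:5][C:3](c2ncco2)=[CH:2]1`, which bonds change, and how high is the barrier?

The new bond Si1-C9 forms and Si1-C8 breaks. Silicon carries three methyl groups, and these stay on it from one side of the arrow to the other. The carbon skeleton beneath it is a five-membered ring, a cyclopentadiene, running C8, C9, C2, C3, C5 and back to C8. In the reactant C8 is the one saturated ring carbon: it bears the silyl group and a hydrogen atom, and its ring neighbours are C9 and C5. C9 and C2 share a double bond, C3 and C5 share the other, and C3 also bears an oxazole ring, attached through the carbon that stands between its nitrogen and its oxygen. The oxazole ring carries no labels, and none of its bonds stands among those that change.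

C9 bears a hydrogen atom and has its double bond to C2, so a bond to silicon at C9 calls for that double bond to go. C9-C2 drops to a single bond. C2 then takes up a double bond on its other side: C2-C3 rises to a double bond. C3 gives up the double bond it had: C3-C5 drops to a single bond. C5 pairs with C8, the carbon that silicon has left: C8-C5 rises to a double bond. Each double bond has thus shifted one place around the ring, and C9 is now the saturated ring carbon, with the silyl group and a hydrogen atom on it.

Drop the labels and compare the two sides: the connectivity is the same, with silicon on the ring carbon two bonds away from the oxazole-bearing carbon, and the stereocentre carries the opposite handedness, so the product is the mirror image of the reactant. The step is a shift of the silyl group between neighbouring ring carbons.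

No structure was relaxed in a solvent: each number there rests on single points at the gas-phase geometries and is set against the gas phase; energies are electronic, at B3LYP-D3(BJ)/def2-SVP, the barrier counted from the minimum at the reactant end of the path; 0.5 kcal/mol or less counts as about the same. The calculation finds a barrier of 14.5 kcal/mol in the gas phase. In the conductor-like model acetonitrile lowers the barrier by 0.7 kcal/mol and toluene lowers it by 0.4 kcal/mol: the second counts as about the same as in the gas phase. In SMD acetonitrile lowers the barrier by 0.9 kcal/mol and toluene lowers it by 0.4 kcal/mol: the second counts as about the same as in the gas phase. Which of the two continuum models is used, the conductor-like one or SMD, moves the barrier by no more than 0.5 kcal/mol for either solvent. Charges are IAO charges.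

The labelled atoms are, as drawn, the silicon atom Si1 and the ring carbons C8, C9, C2, C3 and C5: Si1-C8 breaks, Si1-C9 forms, C8-C5 rises to a double bond, C2-C3 rises to a double bond, C9-C2 drops to a single bond and C3-C5 drops to a single bond.

The labelled atoms bear about as much charge, whatever its sign, at the transition state as at the reactant end of the path. Take 100 steps computed alike whose labelled atoms bear about as much charge, signs aside, at the transition state: acetonitrile in the conductor-like model lowers the barrier in 51 of them, leaves it about the same in 33 and raises it in 16; this step is among the 51 with the lower barrier; in SMD acetonitrile lowers this step's barrier.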